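`CC(=O)[CH:2]=[N+:4]=[N-:6].CCO[C:8]#[CH:7]>>CCO[C:8]1=[CH:7][C@H:2](C(C)=O)[N:4]=[N:6]1`

`[CH2:2]=[N+:4]=[N-:6].CCO[C:8]#[CH:7]>>CCO[C:8]1=[CH:7][CH2:2][N:4]=[N:6]1`

Taken from left to right as drawn, the one reaction is a 1,3-dipolar cycloaddition of a diazo compound to an alkyne and so is the other.

The acetyl member carries an acetyl group on C2 where the hydrogen member carries a hydrogen atom. On the left-hand side of the acetyl member stand two molecules: the diazo compound `CC(=O)[CH:2]=[N+:4]=[N-:6]`, with the chain C2, N4, N6 and formal charges on N4 and N6, and the alkyne `CCO[C:8]#[CH:7]`, with an ethoxy group on C8 and a hydrogen atom on C7. The left-hand side of the hydrogen member holds the diazo compound `[CH2:2]=[N+:4]=[N-:6]`, whose C2 bears two hydrogen atoms, and that same alkyne. Each right-hand side is a single molecule, `CCO[C:8]1=[CH:7][C@H:2](C(C)=O)[N:4]=[N:6]1` for the acetyl member and `CCO[C:8]1=[CH:7][CH2:2][N:4]=[N:6]1` for the hydrogen member, with a ring of five atoms: C2, N4, N6, C8 and C7. In both members the right-hand side has two bonds that the left-hand side has not: C2-C7 forms and N6-C8 forms. No link between atoms is gone: C2-N4 drops to a single bond, and the triple bond C7-C8 is a double bond on the right-hand side. The changed group sits on C2, an atom whose bonds change: on the left-hand side on the diazo carbon, on the right-hand side on the ring carbon between C7 and N4. Its carbonyl carbon is bonded directly to C2, and its oxygen stands two bonds from C2.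

Lower means further towards the negative; at 1.0 kcal/mol or less apart, two reaction energies are too close to call; structures are not part of the comparison: reactants and products are the gas-phase ones in both media; for both members the reaction energy is taken between the separate, relaxed molecules of the two sides, right-hand side less left-hand side; only the medium changes; the reaction energies stay electronic and at B3LYP-D3(BJ)/def2-SVP.

Taken in the gas phase, the reaction energy is -55.6 kcal/mol in the acetyl member's case and -64.1 kcal/mol in the hydrogen member's; the hydrogen member's reaction energy is the lower of the two, by 8.5 kcal/mol.

The reaction energies in a conductor-like polarizable continuum model of acetonitrile are -55.1 kcal/mol (the acetyl member) and -63.6 kcal/mol (the hydrogen member): the hydrogen member is lower in reaction energy by 8.5 kcal/mol.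

On paper, the hydrogen member's reaction forwards and the acetyl member's backwards add up to an exchange, whose energy is the hydrogen member's reaction energy less the acetyl member's.

Between the gas phase and the conductor-like model of acetonitrile the shifts in reaction energy are +0.5 kcal/mol for the acetyl member, +0.5 kcal/mol for the hydrogen member; the difference is -8.5 kcal/mol both times: unchanged to the tenth.

Within the class (329 counted pairs from 315 reactions), signs aside, the median is 1.0 kcal/mol for a reaction energy's shift and 0.6 kcal/mol for a difference's change, and 1.6 kcal/mol bounds the change in eight pairs out of ten; of 261 pairs with a lower member in the gas phase, that member is still the lower in the conductor-like model of acetonitrile in 227, the other one in none, and the call is too close in 34; this pair was itself counted.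

Given a further pair from this class, take the difference as it stands in the gas phase and use that value in the conductor-like model of acetonitrile: eight pairs out of ten stay within 1.6 kcal/mol; the lower member stays the lower in 227 of 261 pairs that can be ranked; for a single reaction energy the median shift is 1.0 kcal/mol, above the difference's 0.6 kcal/mol yet under two times that; agreement between the two settings is counted; the accuracy of the continuum model is a separate matter.

The rule holds exactly here: the difference is the same to the tenth at both settings; the hydrogen member stays the lower member, in the gas phase and in the conductor-like model of acetonitrile.

How often such an estimate holds was counted on some computed cases of the class; for further cases it may hold less often.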